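`N/[C:9](O)=[C:7](\N)C[C:3](=O)[NH2:6]`

C3-C7 has to form, C9-N6 has to form and C3-N6 has to break, and the step as drawn is `N/[C:9](O)=[C:7](\N)C[C:3](=O)[NH2:6]>>N[C:9](O)([C:7]1(N)C[C:3]1=O)[NH2:6]`. A carbon-carbon bond forms, a carbon-nitrogen bond forms, a carbon-nitrogen bond breaks and a carbon-carbon double bond becomes a single bond: this step and the other members of its class, steps that start from one molecule, taken from two public data sets and computed anew, share this pattern of bonds. The class takes in which changing bonds share an atom and leaves out all else in a structure; in size the members go up to 10 non-hydrogen atoms. The reactant is one open chain of four carbon atoms. At one end stands C3, the carbon of a primary amide, which carries a doubly bonded oxygen and the amide nitrogen N6. A methylene carbon joins C3 to C7. C7 bears an amino group and holds the double bond to C9. C9, the other end of the chain, bears an amino group and a hydroxyl group. The two atoms of each new bond are apart in the reactant: C3 and C7 are linked through the methylene carbon, and C9 and N6 stand at opposite ends of the chain. In the same step C9-C7 drops to a single bond. At the saddle point C3, C7, C9 and N6 form a ring of four atoms. New in the product is a three-membered ring of C3, C7 and the methylene carbon. C3 is now a ring ketone carbon, C7 carries its amino group and C9 outside the ring, and C9 bears two amino groups, one of them N6, beside the hydroxyl group. In this class one molecule passes through the saddle point; its barriers here are measured from the minimum at the reactant end of the path, at B3LYP-D3(BJ)/def2-SVP, gas phase, on that level's own geometries and harmonic frequencies. Vibrations keep half a quantum each even at absolute zero: the zero-point energy; its change on the way to the saddle point goes into the barrier. This step's barrier goes from 64.8 kcal/mol in electronic energy to 63.8 kcal/mol with zero-point energy: by -1.0 kcal/mol. 180 of this class's steps give a median correction of -2.0 kcal/mol; their middle four fifths span -3.8 kcal/mol to -1.2 kcal/mol; the step told here lies over that range. The rule to carry over: electronic barrier less 2.0 kcal/mol gives the barrier with zero-point energy, within 1.8 kcal/mol for at least four in five counted steps. Tried on this step: 64.8 kcal/mol with 2.0 kcal/mol taken off comes to 62.8 kcal/mol; the calculation gives 63.8 kcal/mol: 1.0 kcal/mol off, inside the margin; the margin is the greater distance from the median to an end of the range, so a step past the end nearer the median may still fall inside it.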